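`C[B:4](c1ccc([N+](=O)[O-])cc1)[CH2:6][C:9]#[N:7]`

Let us start with what stands on the board. Boron, B4, carries three groups: a methyl group, a phenyl ring with a nitro group para to boron, and the methylene carbon C6. C6 is joined to the cyano group, whose carbon C9 has a triple bond to its nitrogen N7. So the atoms we care about form a chain, B4, C6, C9, N7, and N7 stands at its open end with nothing else attached. The step we want to follow is `C[B:4](c1ccc([N+](=O)[O-])cc1)[CH2:6][C:9]#[N:7]>>C[B:4](c1ccc([N+](=O)[O-])cc1)[N:7]=[C:9]=[CH2:6]`.

The step drawn here, read from left to right, is a 1,3 shift of boron from carbon to nitrogen in alpha-boryl nitriles.

On the right of the arrow the methyl group and the ring are still on B4, and the chain now runs C6, C9, N7, B4. C9 stands between C6 and N7 with a double bond to each, and C6 is a methylene end carrying only its two hydrogens. Reading the two sides against each other, we can write down what has to happen. B4-N7 forms. B4-C6 breaks. C6-C9 rises to a double bond. C9-N7 drops to a double bond. Boron has to exchange C6 for N7 as its partner.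

We fix our conventions on the board: the setting, unless another is named: electronic energy, B3LYP-D3(BJ)/def2-SVP, the gas phase, with a barrier measured from the minimum at the reactant end of the path. Also, by bond order is meant the Wiberg bond order in the IAO basis.

We walk the path from the reactant end, with our eyes on B4 and its two partners. Take B4 with N7 and C6: the point at 1% of the stretch of the path in which the bonds change has an electronic energy at B3LYP-D3(BJ)/def2-SVP in the gas phase of 8.0 kcal/mol above the minimum at the reactant end of the path, with 2.71 Å for B4-N7 (bond order 0.10), 1.61 Å for B4-C6 (0.89).

Where on this path does the transition state lie? The transition state is reached at 49% of the stretch of the path in which the bonds change. And how far have the bond changes come at that point? Judged by how far the bond changes have come at the transition state, 55% on average (under 40% early, over 60% late), the transition state is central; the per cent of the stretch says where it lies on the way, which is another measure. How high is the climb to it? The calculation gives a 25.4 kcal/mol barrier in electronic energy above the minimum at the reactant end of the path at B3LYP-D3(BJ)/def2-SVP in the gas phase, and beside it stands a 25.0 kcal/mol barrier in electronic energy above the minimum at the reactant end of the path at ωB97M-V/def2-TZVP//B3LYP-D3(BJ)/def2-SVP in the gas phase.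

Along the path the bonds change in one stage. Now we look again at B4, with N7 and C6 as its two partners: the point at 76% of the stretch of the path in which the bonds change has an electronic energy at B3LYP-D3(BJ)/def2-SVP in the gas phase of 17.9 kcal/mol above the minimum at the reactant end of the path, with 1.52 Å for B4-N7 (bond order 0.88), 2.71 Å for B4-C6 (0.12).

The path goes on beyond the point at 76% of that stretch: the energy there is still 26.9 kcal/mol above the minimum at the product end of the path. The calculation finds a reaction energy that comes to -9.0 kcal/mol in electronic energy between the minima at the two ends of the path at B3LYP-D3(BJ)/def2-SVP in the gas phase. This step's reaction energy is better taken from ωB97M-V/def2-TZVP, which on the same geometries gives -1.8 kcal/mol.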